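The bonds to make and break, named by their labels, are what we want from this drawing: `CC[C:8]1=[C:6](c2ccc(O)cc2)[CH:4]c2cc(O)ccc21.COC(=O)[CH:1]=[CH2:3]>>CC[C:8]1=[C:6](c2ccc(O)cc2)[C@@H:4]([CH2:3][CH:1]C(=O)OC)c2cc(O)ccc21`. One bond forms, C4-C3, and no bond is drawn breaking. C3-C1, the double bond of the methyl acrylate, drops to a single bond. In the substrate C4 carries the unpaired electron; in the product C1 carries it, right beside the ester group. As drawn, the step is an addition of a carbon radical to an alkene that bears an acceptor group.

Now let us look at the neighbours of the reacting atoms. C4 bears one hydrogen and is bonded to C6 and to a carbon of the fused benzene ring. C6 bears the hydroxyphenyl group, and C8, its partner in the drawn double bond, bears the ethyl group. On the other molecule, C3 is a methylene end, and C1 bears one hydrogen and the ester group.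

C6-C4 and C8-C6 are drawn alike on both sides of the arrow, one single and one double. That leaves us some open questions. Do these two lengths stay put, or do they change along with C4-C3? How long is the new bond at the transition state, and how much of the change in C3-C1 is present there?

We write the reactant values on the board. The ring of the substrate has C6-C4 measuring 1.39 Å at the reactant end of the path and C8-C6 measuring 1.42 Å at the reactant end of the path. The alkene of the methyl acrylate has C3-C1 measuring 1.32 Å at the reactant end of the path.

Now for the saddle point. Between the two molecules we find C4-C3 measuring 2.11 Å at the transition state, alongside C3-C1 measuring 1.37 Å at the transition state. The ring in that same picture has C6-C4 measuring 1.45 Å at the transition state and C8-C6 measuring 1.37 Å at the transition state.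

And what does the product look like? The new bond shows C4-C3 measuring 1.55 Å at the product end of the path, alongside C3-C1 measuring 1.48 Å at the product end of the path. The ring there has C6-C4 measuring 1.52 Å at the product end of the path and C8-C6 measuring 1.35 Å at the product end of the path.

That gives us the geometry, and we turn to the energy. How high is the barrier, and where does the step finish? For the energies, numbers mean electronic energy, gas phase, with barriers from the complex of the two partners, save where noted. The source of geometries and energies is the neural network potential OrbMol v2. For the climb we write down a barrier of 16.1 kcal/mol. For the two sides of the step we write down a reaction energy that comes to -4.6 kcal/mol between the minima at the two ends of the path. Only one starting conformer was followed. The potential's training target was ωB97M-V/def2-TZVPD, which it reproduces approximately.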